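Read from the left of `OC[CH:8](O)[N+:1]#[C-:6]>>OC[CH:8](O)[C:6]#[N:1]`, C8 carries a hydroxyl group, one hydrogen and a hydroxymethyl group, and its fourth bond goes to N1 of an isocyano group. What changes in this step is this: a carbon-carbon bond forms and a carbon-nitrogen bond breaks; the class of this step holds steps that start from one molecule, taken from a public data set and computed anew, that share one pattern of such changes with it. Of a structure only the changing bonds, and which of them have an atom in common, decide on membership; 10 non-hydrogen atoms is the largest member's size. The starting material, `[C-:6]#[N+:1][CH:8](O)CO`, is an isocyanide on a two-carbon diol chain: C8 and its methylene neighbour each bear one hydroxyl group. N1 stands between C8 and C6, with a single bond to C8 and a triple bond to C6. As drawn, N1 has a formal plus charge and C6 a formal minus charge, and C6 is the end atom of the molecule, bonded to N1 alone. The methylene carbon has no bond to N1 or C6. Both changing bonds end at C8, and their other atoms, N1 and C6, are bonded to each other. Three heavy atoms take part: C8-N1 breaks and C8-C6 forms. The product, `[N:1]#[C:6][CH:8](O)CO`, is a nitrile: C8 now bears C6 in place of N1, C6 is bonded to C8 and N1, and N1 is the end atom, with neither carrying a formal charge. On geometries from B3LYP-D3(BJ)/def2-SVP throughout: electronic energies in the gas phase, with barriers from the minimum at the reactant end of the path. 36.7 kcal/mol at M06-2X/def2-TZVP, 34.6 kcal/mol at ωB97M-V/def2-TZVP: this step's barrier moves by -2.1 kcal/mol between the two. The class's own record, 155 steps computed alike: a median move of -0.4 kcal/mol, eight of ten from -1.3 kcal/mol to +1.2 kcal/mol: this step lies under the lower end of that span. The class's median move is small, -0.4 kcal/mol, so it is the allowance that counts; the barrier at ωB97M-V/def2-TZVP of a next step computed alike is estimated by its barrier at M06-2X/def2-TZVP with the class's median added, give or take 1.6 kcal/mol: in the class itself that held for eight of ten or more of the steps. This step's own two misses: 2.1 kcal/mol with nothing added, 1.7 kcal/mol with the median added (36.3 kcal/mol against 34.6 kcal/mol); the second is outside the allowance. This step belongs to the 155 steps counted.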